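`C[N:9]=[N+:6]=[N-:2].Fc1ccccc1[C:4]#[CH:5]>>C[n:9]1[n:6][n:2][c:4](-c2ccccc2F)[cH:5]1`

`C=CC[N:9]=[N+:6]=[N-:2].Fc1ccccc1[C:4]#[CH:5]>>C=CC[n:9]1[n:6][n:2][c:4](-c2ccccc2F)[cH:5]1`

One class holds both reactions shown: taken from left to right as drawn, either one is a 1,3-dipolar cycloaddition of an azide to an alkyne.

The alkyne on the left-hand side is the same in the methyl member and the allyl member: a fluorophenyl group on C4, with C4 joined by a triple bond to C5, which carries hydrogen. Beside it stands an azide, a chain of N9, N6 and N2, with a formal positive charge on N6 and a formal negative charge on N2. The right-hand side of each reaction holds one molecule, with a five-membered ring of N9, N6, N2, C4 and C5 and the fluorophenyl group on C4. Two bonds are new there: N9-C5 forms and N2-C4 forms, so the azide chain and the alkyne close into the ring. Each pair of atoms bonded on the left-hand side is still bonded on the right-hand side, so no connection is gone. C5-C4, a triple bond on the left-hand side, is drawn as a ring bond on the right-hand side, and so is N6-N2, a double bond in the azide. The formal charges on N6 and N2 are absent from the right-hand side. One group is changed, the group on N9. In the methyl member it is a methyl group. In the allyl member it is an allyl group, joined to N9 through its methylene carbon, with its carbon-carbon double bond one carbon away from N9. On the left-hand side this group sits on the azide end N9, an atom that takes up a new bond. On the right-hand side it sits on the same atom, now a ring atom next to C5 and N6, with N2 and C4 each two bonds from N9.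

Right-hand side less left-hand side, taken between the separate, relaxed molecules of the two sides: that is either member's reaction energy; which member has the lower, that is the more negative, reaction energy is said only for differences above 1.0 kcal/mol; structures are not part of the comparison: reactants and products are those optimised at B3LYP-D3(BJ)/def2-SVP for both levels; only the level changes; the reaction energies stay electronic and in the gas phase. Taken at B3LYP/def2-SVP, the reaction energy is -72.9 kcal/mol in the methyl member's case and -71.8 kcal/mol in the allyl member's: the methyl member is lower in reaction energy by 1.1 kcal/mol. At B3LYP-D3(BJ)/def2-SVP, -78.3 kcal/mol is computed as the reaction energy of the methyl member, -78.2 kcal/mol as that of the allyl member: a difference of 0.1 kcal/mol, too close to call. Run the allyl member's reaction forwards and the methyl member's backwards, on paper: the energy of that exchange is the allyl member's reaction energy less the methyl member's. As the level changes, the methyl member's reaction energy shifts by -5.4 kcal/mol, the allyl member's by -6.4 kcal/mol; with its sign, the difference is +1.1 kcal/mol before and +0.1 kcal/mol after the change, 1.0 kcal/mol apart. From 327 reactions of this class 420 pairs were formed and counted: a pair's difference changes by a median of 0.5 kcal/mol, against 6.4 kcal/mol for a reaction energy alone, both as sizes; in eight pairs out of ten the change is 1.0 kcal/mol or less; a lower member can be named at B3LYP/def2-SVP in 267 pairs: at B3LYP-D3(BJ)/def2-SVP the same member is lower in 229, the other in 3, and the call is too close in 35; this pair is part of that count. Looking ahead to the next pair of this class, take the difference at B3LYP-D3(BJ)/def2-SVP to be its value at B3LYP/def2-SVP: within 1.0 kcal/mol of that value eight times out of ten; of the 267 ranked pairs the ranking survives in 229; the 0.5 kcal/mol of a difference compares with 6.4 kcal/mol for a reaction energy on its own: at least double; the counts compare one setting with the other and give no verdict on either level. This pair: a change of 1.0 kcal/mol in the difference, within the 1.0 kcal/mol that covers eight pairs in ten; the methyl member lies lower at B3LYP/def2-SVP, while at B3LYP-D3(BJ)/def2-SVP no lower member can be named.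

How often such an estimate holds was counted on some computed cases of the class; for further cases it may hold less often.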